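What has to be made and broken in the step `CC(=O)OC[C@@:6]1([Se@:3](C)=[O:1])CCC[CH2:8]1>>CC(=O)OC[C:6]1=[CH:8]CCC1.C[Se:3][OH:1]`, and what stands on each side of it?

The step drawn here, read from left to right, is a selenoxide syn elimination.

H8-O1 is the bond to be made; H8-C8 and C6-Se3 are the bonds to be broken. The left side holds one molecule, built on a five-membered carbon ring with an acetoxymethyl group and a methyl selenoxide group on the same ring carbon. That ring carbon is C6, quaternary as drawn, and its bond to Se3 is the one that carries the selenium group. Se3 is doubly bonded to O1 and also carries the methyl group. C8 is the methylene ring carbon next to C6, and H8 is one of its two hydrogens. Both C6 and Se3 carry a configuration mark, but only Se3 is a stereocentre: the ring arms of C6 are identical but for the atom labels.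

The right side holds two molecules. One is the cyclopentene `CC(=O)OC[C:6]1=[CH:8]CCC1`, in which C8-C6 rises to a double bond. C8 holds a single hydrogen there, and the configuration mark at C6 is gone. The other is `C[Se:3][OH:1]`, a small selenium molecule in which the former H8 stands on O1. Its selenium-oxygen link is drawn single, and Se3 bears no configuration mark.

Throughout this class one molecule becomes two; for both reaction energies the reactant side's energy is taken off the product side's: a difference between the separate, relaxed molecules of the two sides; geometries, harmonic frequencies and energies are all computed at B3LYP-D3(BJ)/def2-SVP in the gas phase. For this step the calculation gives a reaction energy of 3.4 kcal/mol in electronic energy and of 1.0 kcal/mol with zero-point energy: its correction is -2.4 kcal/mol. Zero-point energy is what vibrations hold even at absolute zero; two molecules made from one have fewer vibrations together than the one had. Over all 8,144 computed steps in which one molecule becomes two, whatever their class, none larger than 24 non-hydrogen atoms, the median of the corrections is -3.8 kcal/mol and four in five fall between -5.0 kcal/mol and -2.4 kcal/mol; a step of an unknown class can go by this: take 3.8 kcal/mol off its electronic reaction energy, give or take 1.4 kcal/mol. -2.3 kcal/mol is the median correction of 106 counted steps of this one class; four in five of them lie from -2.7 kcal/mol to -1.9 kcal/mol; this step lies inside that range. For a further step of the class: take 2.3 kcal/mol off its electronic reaction energy to obtain the one with zero-point energy; margin 0.4 kcal/mol, as far as that range reaches from the median; the margins told here describe the correction's spread, not the reaction energy's accuracy. On this step, by the count of molecules alone, 3.4 kcal/mol less 3.8 kcal/mol gives -0.4 kcal/mol, 1.4 kcal/mol from the computed 1.0 kcal/mol: inside the count's margin of 1.4 kcal/mol. By the class's median, 3.4 kcal/mol less 2.3 kcal/mol, the estimate for this step is 1.1 kcal/mol: a gap of 0.1 kcal/mol to the computed 1.0 kcal/mol, inside the class's margin of 0.4 kcal/mol; on this step the class's rule is the closer of the two.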